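`CC(=O)[C:7](C)=[N+:8]=[N-:6].CC(=O)OC[C:5]#[C:9]C`

What happens, bond by bond, when this diazo compound meets this alkyne?

Let us begin with the ring of atoms in which the bonds change. Five atoms make it up at the transition state: C7, N8, N6, C9 and C5. Here is the reaction as drawn, so that you can find each of them: `CC(=O)[C:7](C)=[N+:8]=[N-:6].CC(=O)OC[C:5]#[C:9]C>>CC(=O)OC[C:5]1=[C:9](C)[N:6]=[N:8][C@@:7]1(C)C(C)=O`. As drawn, from left to right, this step is a 1,3-dipolar cycloaddition of a diazo compound to an alkyne.

Read the first molecule along its chain. C7 carries a methyl group and an acetyl group, and it is double-bonded to N8. N8 bears the formal positive charge and is double-bonded in turn to N6, the end atom, which bears the formal negative charge. Now the second molecule. C5 and C9 are the two carbons of the triple bond. C9 carries a methyl group, and C5 carries a methylene group whose oxygen belongs to an acetate ester.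

Now compare the two sides of the arrow. Two new bonds form: C7-C5 and N6-C9. They close the ring, so N6 ends up joined to C9 and C7 to C5. C7-N8 drops to a single bond. C5-C9 goes from a triple bond to a double bond, and the methyl group stays on C9. The acetyl group and the methyl group both stay on C7, which now has four single bonds.

To follow this along the path we need two conventions. What follows is electronic energy at B3LYP-D3(BJ)/def2-SVP in the gas phase, with each barrier counted from the complex of the two partners, wherever nothing else is named. By bond order is meant the Wiberg bond order in the IAO basis.

Keep your eye on the pairs C7 with C5 and N6 with C9: once 2% of the stretch of the path in which the bonds change lies behind, the electronic energy at B3LYP-D3(BJ)/def2-SVP in the gas phase has come to 13.2 kcal/mol above the complex of the two partners; C7-C5 measures 2.63 Å (bond order 0.05), N6-C9 measures 2.55 Å (0.06).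

Where does the transition state lie? The transition state lies at 35% of the stretch of the path in which the bonds change.

How far have the two forming bonds come there? The two forming bonds have made 27% of their change in bond order at the transition state, on average: by that measure (under 40% early, over 60% late) it is early; where it lies on the way, in per cent of the stretch, is another measure. Along the path the bonds change in one stage. The calculation has this transition state s-trans: the non-reacting carbonyl group on C7 has its oxygen on the side of its bond to C7 away from the double bond C7-N8.

How high is it? The calculation gives a 21.3 kcal/mol barrier above the complex of the two partners, in electronic energy at B3LYP-D3(BJ)/def2-SVP in the gas phase. Beside that barrier stands a 23.3 kcal/mol barrier above the complex of the two partners, in electronic energy at ωB97M-V/def2-TZVP//B3LYP-D3(BJ)/def2-SVP in the gas phase.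

Turn again to the pairs C7 with C5 and N6 with C9: once 99% of the stretch of the path in which the bonds change lies behind, the electronic energy at B3LYP-D3(BJ)/def2-SVP in the gas phase has come to 27.9 kcal/mol below the complex of the two partners; C7-C5 measures 1.60 Å (bond order 0.94), N6-C9 measures 1.50 Å (1.03).

At 99% of that stretch the path is not yet at its end: the energy there lies 12.1 kcal/mol above the minimum at the product end of the path. The step has a -40.0 kcal/mol reaction energy between the minima at the two ends of the path, in electronic energy at B3LYP-D3(BJ)/def2-SVP in the gas phase.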